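How high is the barrier to turning this amide? Turn to the drawing: `c1(ccc(cc1)F)C(Nc1nc2c([c:2](ccc2OC)[N:3]([C:4]([CH3:1])=[O:5])[CH:6](F)F)s1)=O`. Read the labels first. C4 carries O5 and the methyl carbon C1, and its bond to N3 is the moving part, C4-N3. What happens here is a rotation about the bond from carbon to nitrogen of an N-aryl amide. N3 also holds the difluoromethyl carbon C6 and the ring carbon C2, which belongs to a benzene ring fused to a thiazole; that ring pair carries a methoxy group and, on the thiazole, a fluorobenzoyl amide. The source of energies and structures is OrbMol v2, a neural network potential.

The forecaster saw only the drawing and the motion, and reasoned that the barrier came from losing the donation of the N3 lone pair into the carbonyl of C4 and O5. An ordinary tertiary amide seemed a costly case, but N3 looked like a poor donor here, first as the difluoromethyl carbon C6 withdrew electrons strongly and drew on the lone pair through its carbon-fluorine antibonding orbitals. The aryl ring at C2 seemed to withdraw somewhat as well, and the forecaster judged that the fused thiazole with its sulfur side held that ring almost perpendicular to the amide plane, which removed most ring conjugation and also kept it from crowding the acetyl group badly. The starting form, with C6 beside O5 and the ring facing the methyl C1, looked like the favoured one for anilides, as it kept the ring's electron cloud away from the carbonyl oxygen. Weakened ground-state resonance was taken to cut the barrier substantially, and relief of strain on twisting to trim it a little further. At the transition state the forecaster pictured N3 going pyramidal, its lone pair out of line with the carbonyl, and C4-N3 close to a single bond, stretched from an already longish start yet held fairly short by the electronegative groups on N3.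

What came out? The measure is gas-phase electronic energy, from the first minimum, except where stated. The calculation finds a barrier of 10.3 kcal/mol in electronic energy and a free energy barrier of 10.4 kcal/mol at 298 K (low modes after Grimme). The path was traced from one initial conformer. The guess for the barrier in electronic energy, 12.0 kcal/mol, was 1.7 kcal/mol too high. And the two ends? The end lies at -0.8 kcal/mol in electronic energy against the start, which counts as level. The free energy of the step at 298 K comes to -1.1 kcal/mol.

Which groups move around the axis? C6 and C2 trade places: C6 is on the side of O5 at the outset, C2 at the finish. The torsion angle O5-C4-N3-C6 is about 0° at the outset, 69° at the top and about 180° at the finish. At the outset the dihedral angle O5-C4-N3-C2 is about 180°, at the top -70°, at the finish about -5°. At the top C6 and C2 straddle the carbonyl plane and lean toward O5. N3-C6 turns as well on the way.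

What does the axis itself do? At the outset C4-N3 is 1.40 Å, at the top 1.47 Å, at the finish 1.40 Å. The forecast of 1.45 Å for the axis at the saddle point lay 0.02 Å too short. And N3? At the top the total of the bond angles around N3 comes to about 345°; it is 360° at the outset and 360° at the finish. What of the other bonds at C4? C4-O5 stands at 1.20 Å at the top, against 1.20 Å at the outset and 1.21 Å at the finish. At the top C4-C1 comes to 1.50 Å; it is 1.51 Å at the outset and 1.50 Å at the finish.

The potential was trained to match ωB97M-V/def2-TZVPD. Keep one limit in mind as well. Only one of the two paths over the top was computed.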